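`[CH:2]#[N+:4][S-:7].c1coc([C:3]2=[CH:9]CCC2)c1`

Two bonds have to be made, C2-C9 and S7-C3, and the drawing says between which atoms: `[CH:2]#[N+:4][S-:7].c1coc([C:3]2=[CH:9]CCC2)c1>>c1coc([C@@:3]23CCC[C@@H:9]2[CH:2]=[N:4][S:7]3)c1`. What has to be broken? No bond is drawn as broken outright. C9-C3 drops to a single bond, and C2-N4 is drawn triple on the left and double on the right.

Take nothing on trust and read the atoms one by one. C2 is the carbon of the nitrile sulfide that carries a hydrogen. It is bound to N4, which is bound to S7; N4 bears the formal plus charge and S7 the formal minus. C3 and C9 are the two alkene carbons of the five-membered carbocycle, whose other members are three methylene groups. C9 carries one hydrogen, and C3 carries the furan ring. C2 ends up bound to C9 and S7 to C3, so the new ring runs through C2, N4, S7, C3 and C9.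

The step drawn here, read from left to right, is a 1,3-dipolar cycloaddition of a nitrile sulfide to an alkene.

A drawing carries no energies, and a word like bond order needs a definition. For what comes next, energies are given in electronic energy at B3LYP-D3(BJ)/def2-SVP in the gas phase, unless something else is named, and a barrier is counted from the complex of the two partners. Likewise, by bond order is meant the Wiberg bond order in the IAO basis.

Where on the path does the transition state lie? The transition state comes at 19% of the stretch of the path in which the bonds change. How long are C2-C9 and S7-C3 at that point, and what bond order does each carry? 19% into the stretch of the path in which the bonds change, the electronic energy at B3LYP-D3(BJ)/def2-SVP in the gas phase stands at 10.5 kcal/mol above the complex of the two partners; C2-C9 is 2.16 Å long (bond order 0.31), S7-C3 is 3.17 Å long (0.14).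

A place on the path is still no height. How high is the climb? The calculation gives a barrier in electronic energy above the complex of the two partners at B3LYP-D3(BJ)/def2-SVP in the gas phase that comes to 10.5 kcal/mol. Beside it stands a barrier in electronic energy above the complex of the two partners at ωB97M-V/def2-TZVP//B3LYP-D3(BJ)/def2-SVP in the gas phase that comes to 15.4 kcal/mol.

And how far have the bond changes come at that saddle point? Judged by how far the bond changes have come at the transition state, 23% on average (under 40% early, over 60% late), the transition state is early; the per cent of the stretch says where it lies on the way, which is another measure.

Nothing in the drawing says how the two new bonds share out the work, and the sceptic will not take it on faith. Do C2-C9 and S7-C3 change together, or one after the other? Along the path C2-C9 changes before S7-C3. By how much of the stretch are they apart at the midpoint of each change? C2-C9 reaches half of its change at 27% of the stretch of the path in which the bonds change, and S7-C3 reaches half of its change at 57% of that stretch.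

What do S7 and C3 show further along? 74% into the stretch of the path in which the bonds change, the electronic energy at B3LYP-D3(BJ)/def2-SVP in the gas phase stands at 16.1 kcal/mol below the complex of the two partners; C2-C9 is 1.54 Å long (bond order 0.95), S7-C3 is 2.51 Å long (0.58). At 74% of that stretch the path is not yet at its end: the energy there lies 18.8 kcal/mol above the minimum at the product end of the path. The step comes out with a -34.9 kcal/mol reaction energy in electronic energy between the minima at the two ends of the path at B3LYP-D3(BJ)/def2-SVP in the gas phase. This step's reaction energy is better taken from ωB97M-V/def2-TZVP, which on the same geometries gives -44.3 kcal/mol.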